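`Clc1cccc([C:4]2=[C:7](Cl)[CH2:6][C:2](=[O:8])[CH2:5]2)c1`

Notes to self. Bonds to keep track of: C6-C2 and C5-C2 break, both at the carbonyl carbon C2, in `Clc1cccc([C:4]2=[C:7](Cl)[CH2:6][C:2](=[O:8])[CH2:5]2)c1>>[O+:8]#[C-:2].Clc1cccc([C:4]([C:7](Cl)=[CH2:6])=[CH2:5])c1`.

As drawn, from left to right, this step is a cheletropic loss of carbon monoxide from a cyclic ketone to a diene.

Left side first. The reactant is a five-membered cyclic ketone with one double bond in the ring. Walking round the ring from the carbonyl carbon: C2, which carries O8, then the methylene carbon C5, then C4, then C7, then the methylene carbon C6, and back to C2. The ring double bond is C4-C7, and it lies opposite the carbonyl group, with one methylene carbon between it and C2 on each side.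

What sits on these atoms: C4 bears an aryl ring, a phenyl group with a chlorine at the meta position relative to C4. C7 bears a chlorine atom. C5 and C6 each carry two hydrogens and no other group. The two alkene carbons therefore carry different groups, so the two methylene carbons differ as well: C5 is next to the aryl-bearing C4, and C6 is next to the chlorine-bearing C7. C2 has only O8, C5 and C6 on it.

Right side: two molecules. C2 leaves with O8 as carbon monoxide, drawn with a formal minus on C2 and a formal plus on O8. C2-O8 goes from the double bond of the ketone to the triple bond of carbon monoxide. What stays behind is an open-chain diene. C4-C5 rises to a double bond, C6-C7 rises to a double bond, and C7-C4 drops to a single bond. C5 and C6 end up as the two methylene ends. Nothing is drawn as forming here: apart from the two bonds that break, every change is a change of bond order. Read along the chain, the diene runs C5, C4, C7, C6, with the aryl ring still on C4 and the chlorine still on C7.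

At B3LYP-D3(BJ)/def2-SVP in the gas phase: electronic energies, counted from the minimum at the reactant end of the path; a bond's progress is the share made of its change in Wiberg bond order between the path's two ends.

56.4 kcal/mol up to the saddle point, +29.7 kcal/mol from end to end of the path.

The saddle point has C6-C2 at 2.16 Å (bond order 0.39) and C5-C2 at 2.09 Å (bond order 0.43).

There the two breaking bonds have come 58% of their way on the mean; in its class, 333 steps computed alike, the median is 58% and eight of ten lie between 56% and 60%: this step lies inside that span.

Cut in two at their median reaction energy, +28.4 kcal/mol, these steps stand so: the less uphill half has its saddle points at a median of 57%, the other half at 58%: within a point of each other: in this class the two halves do not part; this step is of the more uphill half.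

Its class beside two others computed alike, in the order of their median reaction energies; each gives that median and the median of how far the bonds have come at the saddle points: 166 steps of the kind a 1,3-dipolar cycloaddition of a nitrile ylide to an alkene: -61.9 kcal/mol, 23%; 299 steps of the kind a 1,3-dipolar cycloaddition of a sulfine (a thiocarbonyl oxide) to an alkene: -30.6 kcal/mol, 37%; this step's own class, 333 steps: +28.4 kcal/mol, 58%.

Eight of ten or more of the steps of this step's class keep within 2 points of its median; allow for as much on a next step of the class. B3LYP-D3(BJ)/def2-SVP puts this step's reaction energy too high: on the same geometries ωB97M-V/def2-TZVP gives +24.5 kcal/mol. At ωB97M-V/def2-TZVP the median reaction energy for this step's class would be about +24 kcal/mol in place of +28.4 kcal/mol. At ωB97M-V/def2-TZVP the median reaction energy for the 1,3-dipolar cycloaddition of a nitrile ylide to an alkene would be about -70 kcal/mol in place of -61.9 kcal/mol. At ωB97M-V/def2-TZVP the median reaction energy for the 1,3-dipolar cycloaddition of a sulfine to an alkene would be about -27 kcal/mol in place of -30.6 kcal/mol.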